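How much does the barrier of this step depend on the level of theory?

Begin with the ring of atoms in which the bonds change, and read it off this reaction: `CO[c:4]1[cH:6][cH:8]o[cH:5]1.CC(=O)OC[CH:9]=[O:3]>>CO[C:4]1=[CH:6][C@@H:8]2O[C@H:5]1[C@H:9](COC(C)=O)[O:3]2`. At the saddle point the reacting atoms C5, C4, C6, C8, O3 and C9 form a ring of six atoms, and the transition state is endo. As drawn, from left to right, this step is a hetero-Diels-Alder reaction of a diene with a heterodienophile.

Now look patiently at the drawn structures. In the five-membered ring on the left, the methoxy group stands on C4, and C5 and C8 are the two carbons next to the ring oxygen. C9 is the aldehyde carbon, it carries the acetoxymethyl group, and O3 is its oxygen. C5-C9 forms and C8-O3 forms. C9-O3 drops to a single bond, C5-C4 drops to a single bond and C6-C8 drops to a single bond, while C4-C6 rises to a double bond.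

The saddle point and the minima on both sides were optimised at B3LYP-D3(BJ)/def2-SVP. Every other level here is a single point on those geometries: the atoms stay where they are and the energy alone is worked out anew. What does each change of level do to the barrier? How high is the barrier at each level? And what becomes of the reaction energy? Here the level is B3LYP-D3(BJ)/def2-SVP in the gas phase, energies are told in electronic energy and a barrier is measured from the separated molecules, save where something else is named.

Take the shifts before the barriers, one change at a time. Start with the dispersion term, which separates B3LYP/def2-SVP from B3LYP-D3(BJ)/def2-SVP: at B3LYP-D3(BJ)/def2-SVP, in electronic energy, the D3(BJ) dispersion term lowers the barrier, counted from the separated molecules, by 7.8 kcal/mol. Next comes a change of basis set alone: from B3LYP-D3(BJ)/def2-SVP to B3LYP-D3(BJ)/def2-TZVP//B3LYP-D3(BJ)/def2-SVP the barrier, counted from the separated molecules, rises by 4.3 kcal/mol; both barriers are in electronic energy in the gas phase. Last comes a change of functional and basis set at once: from B3LYP-D3(BJ)/def2-SVP to M06-2X/6-31G(d)//B3LYP-D3(BJ)/def2-SVP the barrier, counted from the separated molecules, moves by 0.4 kcal/mol: the two values count as about the same; both barriers are in electronic energy in the gas phase.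

With the shifts in hand, turn to the barriers themselves, taken in the same order. One set of structures, the saddle point and the minima on both sides as optimised at B3LYP-D3(BJ)/def2-SVP, gives a barrier in electronic energy above the separated molecules in the gas phase of 15.6 kcal/mol at B3LYP-D3(BJ)/def2-SVP, 23.4 kcal/mol at B3LYP/def2-SVP, 19.9 kcal/mol at B3LYP-D3(BJ)/def2-TZVP and 16.0 kcal/mol at M06-2X/6-31G(d).

Now the reaction energies, from the same structures, with the geometry's own level in front. The calculation arrives at a reaction energy of -4.0 kcal/mol in electronic energy between the separate, relaxed molecules of the two sides at B3LYP-D3(BJ)/def2-SVP in the gas phase. With the dispersion term left out, the step has a reaction energy of 4.7 kcal/mol in electronic energy between the separate, relaxed molecules of the two sides at B3LYP/def2-SVP//B3LYP-D3(BJ)/def2-SVP in the gas phase. Next comes a reaction energy of 1.5 kcal/mol in electronic energy between the separate, relaxed molecules of the two sides at B3LYP-D3(BJ)/def2-TZVP//B3LYP-D3(BJ)/def2-SVP in the gas phase. The last single point gives a reaction energy of -11.4 kcal/mol in electronic energy between the separate, relaxed molecules of the two sides at M06-2X/6-31G(d)//B3LYP-D3(BJ)/def2-SVP in the gas phase. Outside that comparison, ωB97M-V/def2-TZVP, which benchmarks usually find more accurate, gives this step a barrier of 18.7 kcal/mol and a reaction energy of -7.1 kcal/mol on the same geometries. In electronic energy the step is therefore downhill, not uphill.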